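The step as drawn is `C1(C)(C)C[C@H](O)C[C@]2([C@H]1C(=O)C=C([C@@]2(CO)[OH:3])C)C.CC(C)[C:6](=O)[n+:1]1ccc(cc1)N1CCCC1.CC(=O)[O-:9]>>[C@]12(C)C[C@@H](O)CC([C@@H]1C(=O)C=C([C@@]2(CO)[O:3][C:6](C(C)C)=O)C)(C)C.O=C([OH:9])C.c1c(cc[n:1]c1)N1CCCC1`. The step is an acyl transfer from an acyl pyridinium ion to an alcohol, with a carboxylate taking the proton.

On the left, the substrate carries O3-H3 as a hydroxyl group on a ring carbon that also bears a hydroxymethyl group. A second hydroxyl group, on the other ring, stays untouched as drawn. The isobutyryl pyrrolidinopyridinium has its carbonyl carbon C6 bonded to the ring nitrogen N1, which bears the formal positive charge. A pyrrolidine ring sits on the carbon across the ring from N1. The acetate brings the negatively charged oxygen O9. Between the two sides, O3-C6 forms, H3-O9 forms, C6-N1 breaks and O3-H3 breaks. The right side shows the isobutyryl ester of the substrate, acetic acid and the neutral pyrrolidinopyridine.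

The forecaster was given the drawings, the changing bonds, the method and the questions, and no number. The forecaster reasoned that in the gas phase the reactants would sit as a tight ion pair. It expected part of that attraction to be lost as the acetate shifted to act as a base, and it reasoned that neutralising the charges should keep the barrier down. The forecaster thought that the pyrrolidine ring should stabilise the acyl pyridinium and make the ring nitrogen a poorer leaving group. The substituted carbon bearing the hydroxyl group and the branched isobutyryl group should both raise the barrier.

For the geometry, the forecaster judged that a bare alkoxide next to acetic acid would not be viable, since acetate would be the weaker base. It concluded that proton transfer had to be coupled to formation of the new carbon-oxygen bond. The forecaster reasoned that bonding to the cationic acyl carbon should make the proton on O3 much more acidic, so H3 should sit close to O9 at the saddle without being fully handed over. The forecaster expected a real but stretched O3-C6 bond there, because the same substituents should keep the oxygen back.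

Behind both geometries and energies stands a neural network potential, OrbMol v2. The potential was fitted to ωB97M-V with def2-TZVPD. A small network trained on like steps at the potential's target DFT level corrected each electronic energy. Energies are gas-phase electronic energy, counted from the minimum at the start of the path; at the reactant end the molecules lie together as one complex. This step has a barrier of 11.2 kcal/mol. The blind guess of 13.0 kcal/mol for the barrier ended up 1.8 kcal/mol too high. The step also has a reaction energy that comes to -3.8 kcal/mol from start to end of the path, with the products together as one complex. The barrier counts from one conformer and arrangement of the partners, and a lower one is not ruled out.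

Now the bonds. Bond orders are of Wiberg's kind, from GFN2-xTB. The bond from the acyl carbon to the pyridine nitrogen shows C6-N1 of length 1.47 Å at the path's reactant end and C6-N1 at 1.52 Å in the transition state. That bond carries a bond order of 0.83 for C6-N1. The bond from the proton to its original oxygen has an O3-H3 distance of 1.01 Å at the reactant end of the path and O3-H3 at 1.47 Å in the transition state. The optimised structure gives it a bond order of 0.16 for O3-H3.

Turning to the new ester bond, the saddle point has an O3-C6 separation of 1.96 Å in the transition structure, and the guess of 1.75 Å for O3-C6 ended up 0.21 Å too short. The same contact carries a bond order of 0.35 for O3-C6. The ester on the right has O3-C6 of length 1.36 Å at the path's product end.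

In the acetic acid on the right, the calculation gives an H3-O9 separation of 0.97 Å in the path's last minimum. The saddle point shows a bond order of 0.66 for H3-O9 at the saddle and H3-O9 at 1.05 Å in the transition state. The guess of 1.15 Å for H3-O9 proved 0.10 Å too long. The electronic energies hold no zero-point energy, while a hydrogen moves in this step. At the end of this path the pyridine has left the carbon; a shallow tetrahedral adduct on the way is not ruled out at the reference level.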